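`C[Si](C)(C)[C@@H:2]1[C:5](=O)[CH:7]=[C:4]1C(F)(F)F>>C[Si](C)(C)/[CH:2]=[C:4](\C(F)(F)F)[CH:7]=[C:5]=O`

`O=[C:5]1[CH:7]=[C:4](C(F)(F)F)[C@@H:2]1Cl>>O=[C:5]=[CH:7]/[C:4](C(F)(F)F)=[CH:2]/Cl`

As drawn, from left to right, either reaction is an electrocyclic ring opening of a cyclobutenone to a vinylketene.

Same in both the trimethylsilyl member and the chloro member: a four-membered carbon ring with a ketone and one ring double bond. C5 is the carbonyl carbon. C7 carries one hydrogen and is double-bonded to C4. C4 carries the trifluoromethyl group. C2 is the saturated ring carbon, bonded to C4 and C5, and it carries one hydrogen plus the group that varies. C5-C2 breaks and no new bond forms between atoms that were apart, so the ring opens to a chain. C5-C7 rises to a double bond, C4-C2 rises to a double bond, and C7-C4 drops to a single bond. The changed group stands directly on C2, an atom of the breaking bond: a trimethylsilyl group, bonded through silicon, in the trimethylsilyl member, and a chlorine atom in the chloro member. The trifluoromethyl group on C4 is next to C2 and is common to both. Each product is an open-chain vinylketene: C5 is the ketene carbon, double-bonded to oxygen and C7, and C2 is the alkene end, with its hydrogen and its varied group still attached.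

Every barrier below is an electronic energy in the gas phase; no lower barrier is named where the two lie within 1.0 kcal/mol; both levels are asked on one set of geometries, optimised at B3LYP-D3(BJ)/def2-SVP; both members' barriers are counted from the reactant at its lowest located minimum.

At M06-2X/def2-TZVP the barrier is 28.0 kcal/mol for the trimethylsilyl member and 24.8 kcal/mol for the chloro member: the chloro member has the lower one, by 3.2 kcal/mol.

At ωB97M-V/def2-TZVP the calculation gives 28.9 kcal/mol for the trimethylsilyl member and 25.8 kcal/mol for the chloro member; the gap is 3.1 kcal/mol, and the lower barrier is the chloro member's.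

From M06-2X/def2-TZVP to ωB97M-V/def2-TZVP the trimethylsilyl member's barrier moves by +0.9 kcal/mol and the chloro member's by +1.0 kcal/mol; taken as the chloro member's barrier less the trimethylsilyl member's, the gap is -3.2 kcal/mol at M06-2X/def2-TZVP and -3.1 kcal/mol at ωB97M-V/def2-TZVP, a move of 0.1 kcal/mol.

Among 350 counted pairs that 307 reactions of the class form, a gap moves by 0.2 kcal/mol in the median where a barrier moves by 0.8 kcal/mol (sizes alone), and by 0.4 kcal/mol or less in eight pairs of ten; of the 223 pairs whose gap is called at M06-2X/def2-TZVP, the order is kept at ωB97M-V/def2-TZVP by 205, turned round by none and too close to call for 18; the count holds this pair too.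

Where a further pair of the class comes in, what the gap is at M06-2X/def2-TZVP serves as the estimate at ωB97M-V/def2-TZVP, and 0.4 kcal/mol is what eight of ten keep within; the barriers themselves move at least twice as far: 0.8 kcal/mol in the median against 0.2 kcal/mol; none of these numbers says how accurate either level is.

With 0.1 kcal/mol, the move of this pair's gap lies within the 0.4 kcal/mol that eight of ten keep; the chloro member has the lower barrier at M06-2X/def2-TZVP and at ωB97M-V/def2-TZVP alike: the order holds.

How often such an estimate holds was counted on some computed cases of the class; for further cases it may hold less often.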